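Which bonds change when this lactone gives off carbon dioxide, and how high is the barrier of that step?

Start with what is drawn, and with what sits on each atom of the ring: `O=[C:8]1[CH2:9]/[C:4](=C\c2ccoc2)[O:3]1>>O=[C:8]=[O:3].C(c1ccoc1)=[C:4]=[CH2:9]`. As drawn, from left to right, this step is a loss of carbon dioxide from a 4-alkylidene beta-lactone to an allene.

The reactant holds a four-membered ring of C8, C9, C4 and O3. C8 is the carbonyl carbon of the lactone: it bears a double bond to an oxygen outside the ring, and its neighbours in the ring are O3 and C9. O3 is the ring oxygen, the link between C8 and C4. C9 is a methylene group with two hydrogens, standing between C8 and C4. C4 carries no hydrogen. Beside its single bonds to O3 and C9, it has a double bond to a carbon outside the ring, and that carbon bears one hydrogen and a furan ring. The furan is bonded through a ring carbon that is not adjacent to the furan oxygen, and it stands one carbon away from C4.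

Two bonds break, C9-C8 and O3-C4, and these two share no atom. The other two ring bonds stay: C9-C4 rises to a double bond, and C8-O3 rises to a double bond. No bond forms between atoms that were apart in the reactant.

The ring is gone, and two molecules stand in its place. C8 now bears two double bonds to oxygen, one of them to O3. C4 now bears two double bonds, one to C9 and one to the carbon that holds the furan, and C9 is the methylene end of the allene.

Gas phase, electronic energies, barriers from the reactant at its lowest located minimum; the geometries come from B3LYP-D3(BJ)/def2-SVP. From B3LYP-D3(BJ)/def2-SVP to ωB97M-V/def2-TZVP this step's barrier goes from 48.8 kcal/mol to 51.9 kcal/mol: by +3.1 kcal/mol. Among the 39 steps of its class computed alike the median move is +3.8 kcal/mol; between +3.2 kcal/mol and +4.4 kcal/mol lie eight of ten: this step lies under the lower end of that span. For a next step of this class computed alike: add the class's median to the barrier at B3LYP-D3(BJ)/def2-SVP and allow for 0.6 kcal/mol: in eight of ten or more of these steps the sum lay that near the barrier at ωB97M-V/def2-TZVP. For this step the sum did not come within the allowance: 52.6 kcal/mol, 0.7 kcal/mol from its barrier at ωB97M-V/def2-TZVP; taken as it is, the barrier at B3LYP-D3(BJ)/def2-SVP misses that at ωB97M-V/def2-TZVP by 3.1 kcal/mol; this step is one of the 39 steps counted.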